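In `CCC[S:5][O:9][CH2:7][C:1]#[CH:6]>>CCC[S@:5]([CH:6]=[C:1]=[CH2:7])=[O:9]`, one bond has to be made and one has to be broken: C6-S5 forms and C7-O9 breaks. The step drawn here, read from left to right, is a [2,3]-sigmatropic rearrangement of a propargylic sulfenate to an allenyl sulfoxide. The reactant is an open chain with no ring and no formal charge. Reading along it from the left, a propyl group sits on S5, S5 is joined to O9 by a single bond, O9 is joined to the methylene carbon C7, and C7 is joined to C1, one end of a carbon-carbon triple bond. The other end of that triple bond is C6, a terminal carbon with one hydrogen. C1 bears no hydrogen, and C7 bears two. S5 carries two groups in the reactant, the propyl group and O9. S5 and C6 stand at the two ends of the chain S5, O9, C7, C1, C6, four bonds apart as drawn. These reacting atoms form a ring of five atoms at the saddle point. Three bonds change their order in the same step. C1-C7 rises to a double bond, O9-S5 rises to a double bond, and C6-C1 drops from a triple to a double bond. The propyl group takes part in none of these changes. In the product `[CH2:7]=[C:1]=[CH:6][S@:5](=[O:9])CCC`, S5 bears the propyl group, a doubly bonded O9 and C6; O9 is bonded to S5 alone, and C1 stands between two carbon-carbon double bonds, with C6 holding its one hydrogen and C7 its two. S5 is drawn with a defined configuration in this product. Counted from the reactant at its lowest located minimum: electronic energies, gas phase, geometries from B3LYP-D3(BJ)/def2-SVP throughout. 21.8 kcal/mol at B3LYP-D3(BJ)/def2-SVP, 22.5 kcal/mol at ωB97M-V/def2-TZVP: this step's barrier moves by +0.7 kcal/mol between the two. Over 42 steps of the class, computed alike, that change has a median of +1.7 kcal/mol; its middle eight tenths run from +0.2 kcal/mol to +3.6 kcal/mol: this step lies inside that span. In eight of ten or more of these steps the class's median, added to the barrier at B3LYP-D3(BJ)/def2-SVP, gave the barrier at ωB97M-V/def2-TZVP to within 1.9 kcal/mol: on a next step of the class computed alike allow for that much. For this step too the sum came within the allowance: 23.5 kcal/mol, 1.0 kcal/mol from its barrier at ωB97M-V/def2-TZVP; without the median added the miss is 0.7 kcal/mol; this step is itself among the 42 steps counted.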